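The question is how high the barrier of the step `CCCc1ccc[n:5]c1.[CH2:6]1[O:1][O:9]1>>CCCc1ccc[n+:5]([O-:1])c1.[CH2:6]=[O:9]` is, and how that number depends on the kind of energy, the level of theory and the medium.

The pyridine is a six-membered ring with a propyl group on one ring carbon. N5 itself carries no substituent, and a single ring carbon separates it from the carbon that bears the propyl group. The oxidant is a three-membered ring of one carbon and two oxygens. C6 carries two hydrogens and is bonded to both O1 and O9. As drawn, N5-O1 forms, O1-O9 breaks and O1-C6 breaks, while O9-C6 rises to a double bond. The step drawn here, read from left to right, is an oxidation of a pyridine at nitrogen to its N-oxide by a dioxirane.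

The forecaster reasoned that the lone pair on N5 was a decent nucleophile and that a dioxirane bare of alkyl groups was an especially reactive oxidant. The forecaster concluded that this oxidation should be fast. The forecaster reasoned that freeing the oxygen from the ring should cost a moderate amount and that binding it to N5 should pay back more. The step should therefore run clearly downhill.

Unless something else is named, an energy here is an electronic energy at ωB97M-V/def2-TZVP on geometries from B3LYP-D3(BJ)/def2-SVP in the gas phase and a barrier is counted from the separated molecules. The calculation gives the step a barrier of 19.7 kcal/mol at ωB97M-V/def2-TZVP//B3LYP-D3(BJ)/def2-SVP in the gas phase, in electronic energy, above the separated molecules. The blind forecast of 12.0 kcal/mol for the barrier in electronic energy above the separated molecules at ωB97M-V/def2-TZVP//B3LYP-D3(BJ)/def2-SVP in the gas phase came out 7.7 kcal/mol too low.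

The kinds of energy come next. With zero-point energy the step shows a barrier of 19.7 kcal/mol at ωB97M-V/def2-TZVP//B3LYP-D3(BJ)/def2-SVP in the gas phase, in electronic energy with zero-point energy, above the separated molecules. In enthalpy it shows a barrier of 19.7 kcal/mol at ωB97M-V/def2-TZVP//B3LYP-D3(BJ)/def2-SVP in the gas phase, in enthalpy, above the separated molecules. Free energy brings a barrier of 30.0 kcal/mol at ωB97M-V/def2-TZVP//B3LYP-D3(BJ)/def2-SVP in the gas phase, in free energy (harmonic, 1 atm), above the separated molecules. At the level of the geometries, the barrier, counted from the separated molecules, rises by 10.3 kcal/mol when free energy (harmonic, 1 atm) takes the place of electronic energy at B3LYP-D3(BJ)/def2-SVP in the gas phase.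

The treatment of low modes after Grimme gives each vibration an entropy between that of a harmonic oscillator and that of a free rotor, closer to the rotor the softer the vibration, while zero-point energy and enthalpy stay harmonic. That treatment yields a barrier of 31.1 kcal/mol at ωB97M-V/def2-TZVP//B3LYP-D3(BJ)/def2-SVP in the gas phase, in free energy (low modes after Grimme, 1 atm), above the separated molecules. The standard state comes next, with a barrier of 28.1 kcal/mol at ωB97M-V/def2-TZVP//B3LYP-D3(BJ)/def2-SVP in the gas phase, in free energy (harmonic, 1 M), above the separated molecules and a barrier of 29.2 kcal/mol at ωB97M-V/def2-TZVP//B3LYP-D3(BJ)/def2-SVP in the gas phase, in free energy (low modes after Grimme, 1 M), above the separated molecules.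

Now the level of theory. Level after level on the same structures (the saddle point and the minima on both sides, from B3LYP-D3(BJ)/def2-SVP), the barrier in electronic energy above the separated molecules in the gas phase reads 9.0 kcal/mol at B3LYP-D3(BJ)/def2-SVP, 9.0 kcal/mol at B3LYP-D3(BJ)/6-31G(d), 13.4 kcal/mol at PBE0-D3(BJ)/def2-TZVP, 15.0 kcal/mol at ωB97X-D/6-311+G(d,p) and 19.7 kcal/mol at ωB97M-V/def2-TZVP. Set against the level of the geometries, going from B3LYP-D3(BJ)/def2-SVP to B3LYP-D3(BJ)/6-31G(d)//B3LYP-D3(BJ)/def2-SVP, in electronic energy in the gas phase, moves the barrier, counted from the separated molecules, by 0.0 kcal/mol: the two values count as about the same. In the same comparison, going from B3LYP-D3(BJ)/def2-SVP to PBE0-D3(BJ)/def2-TZVP//B3LYP-D3(BJ)/def2-SVP, in electronic energy in the gas phase, raises the barrier, counted from the separated molecules, by 4.4 kcal/mol, and going from B3LYP-D3(BJ)/def2-SVP to ωB97X-D/6-311+G(d,p)//B3LYP-D3(BJ)/def2-SVP, in electronic energy in the gas phase, raises the barrier, counted from the separated molecules, by 6.0 kcal/mol.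

Last comes the medium, with two continuum models for each of two solvents. Going from the gas phase to a conductor-like polarizable continuum model of toluene at B3LYP-D3(BJ)/def2-SVP, in electronic energy, lowers the barrier, counted from the separated molecules, by 4.7 kcal/mol; going from the gas phase to the SMD (solvation model based on density) continuum model of toluene at B3LYP-D3(BJ)/def2-SVP, in electronic energy, lowers the barrier, counted from the separated molecules, by 3.8 kcal/mol. Going from the gas phase to a conductor-like polarizable continuum model of acetonitrile at B3LYP-D3(BJ)/def2-SVP, in electronic energy, lowers the barrier, counted from the separated molecules, by 9.1 kcal/mol; going from the gas phase to the SMD (solvation model based on density) continuum model of acetonitrile at B3LYP-D3(BJ)/def2-SVP, in electronic energy, lowers the barrier, counted from the separated molecules, by 6.8 kcal/mol.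

The step leads to its products. The path closes with a reaction energy of -31.5 kcal/mol at ωB97M-V/def2-TZVP//B3LYP-D3(BJ)/def2-SVP in the gas phase, in electronic energy, between the minima at the two ends of the path. It also has a reaction energy of -38.8 kcal/mol at B3LYP-D3(BJ)/def2-SVP in the gas phase, in electronic energy, between the minima at the two ends of the path. The step shows a reaction energy of -28.0 kcal/mol at ωB97M-V/def2-TZVP//B3LYP-D3(BJ)/def2-SVP in the gas phase, in electronic energy, between the separate, relaxed molecules of the two sides. The blind forecast of -32.0 kcal/mol for the reaction energy in electronic energy between the separate, relaxed molecules of the two sides at ωB97M-V/def2-TZVP//B3LYP-D3(BJ)/def2-SVP in the gas phase came out 4.0 kcal/mol too low.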